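At the reactant end of the path, before any bond has started to change, there are two molecules with no bond between them, and the step as drawn is `Cl[C:4]([CH:6]=[C:8]=[O:2])=[O:3].FC(F)(F)[C:10]#[CH:5]>>FC(F)(F)[c:10]1[o:3][c:4](Cl)[cH:6][c:8](=[O:2])[cH:5]1`. In the ketene, C8 is doubly bonded to O2 and also doubly bonded to C6. C6 bears one hydrogen and is singly bonded to C4, and C4 holds O3 by a double bond and bears a chlorine. The alkyne has a triple bond between C10 and C5; C10 bears the trifluoromethyl group and C5 bears one hydrogen. The product is a six-membered ring with one oxygen in it and a carbonyl group opposite that oxygen. The step drawn here, read from left to right, is a [4+2] cycloaddition of an alpha-oxoketene with an alkyne to a 4H-pyran-4-one.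

Read along its chain, the ketene supplies four ring atoms in a row: O3, C4, C6 and C8. The alkyne supplies two: C10 and C5. Two bonds form. O3-C10 joins the oxygen of the chlorine-bearing carbonyl group to the alkyne carbon that bears the trifluoromethyl group. C8-C5 joins the ketene carbon that holds O2 to the alkyne carbon that bears the hydrogen. No bond between these atoms breaks; each remaining change is one of order along a connection present from the start. O3-C4 drops to a single bond, and O3 becomes the ring oxygen. C6-C8 drops to a single bond. C4-C6 rises to a double bond, and the carbon-carbon double bond of the ketene has thereby moved one position along the chain. C10-C5, a triple bond in the alkyne, is a double bond of the ring as drawn. O2 is doubly bonded to C8 at both ends of the step as drawn, and in the product it is the oxygen of the ring's carbonyl group.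

Going round the product, O3 stands between C4, which keeps its chlorine, and C10, which keeps the trifluoromethyl group. Each of the two ring carbons next to O3 therefore bears a substituent. C5 and C6 flank C8, and each keeps its one hydrogen from end to end of the step. Of the four atoms that receive a new bond, C10 alone carries a substituent other than hydrogen or oxygen directly, and the chlorine stands on C4, the neighbour of O3.

A bond's progress is the share made of its change in Wiberg bond order from end to end of the path; the energies, electronic, in the gas phase, at B3LYP-D3(BJ)/def2-SVP, count from the complex of the two partners. This step's barrier is 22.2 kcal/mol and its reaction energy -49.2 kcal/mol. At the saddle point O3-C10 measures 2.13 Å (bond order 0.20) and C8-C5 measures 2.09 Å (bond order 0.32). At the saddle point the two forming bonds have come 25% of their way on the mean; its class, 244 steps computed alike, has a median of 24%, with eight of ten from 15% to 27%: this step lies inside that span. These steps split at their median reaction energy, -58.4 kcal/mol: the more downhill half has its saddle points at a median of 23%, the other half at 25%: in this class the bonds have come less far at the saddle points of the more downhill steps; this step is of the less downhill half. Its class beside two others computed alike, in the order of their median reaction energies; each gives that median and the median of how far the bonds have come at the saddle points: this step's class, 244 steps: -58.4 kcal/mol, 24%; a retro-Diels-Alder loss of dinitrogen from a 3,6-dihydropyridazine to a diene, 337 steps: -31.5 kcal/mol, 39%; a [2+2] cycloreversion of a 4-alkylidene beta-lactone to two ketenes, 53 steps: +24.5 kcal/mol, 57%. Of every 100 steps of this step's class 0 have the bond in O3-C10's place further along at the saddle point, 67 the one in C8-C5's place, and in 33 the two are level or no call can be made; for this step no call can be made. Eight of ten or more of the steps of this step's class keep within 9 points of its median; allow for as much on a next step of the class; less far the more downhill that next step is.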